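Which groups sit on or next to the reacting atoms in `COC(=O)[C:8]#[N+:5][S-:7].C[C:9]1=[CH:1]CCC1=O>>COC(=O)[C:8]1=[N:5][S:7][C@H:1]2CCC(=O)[C@@:9]12C`?

The step drawn here, read from left to right, is a 1,3-dipolar cycloaddition of a nitrile sulfide to an alkene.

On the nitrile sulfide, C8 carries a methyl ester group and is triply bonded to N5. N5 is bonded to the terminal sulfur S7. N5 bears the formal positive charge and S7 the formal negative one.

What does the other partner offer? It is a ketone with a five-membered ring. Its double bond joins C9 and C1. C9 carries a methyl group and is bonded directly to the carbonyl carbon. C1 carries one hydrogen and is bonded to a ring methylene.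

Which bonds are new on the product side, and which are gone? C8-C9 forms, and S7-C1 forms. No pair of bonded atoms comes apart. C9-C1 drops to a single bond. C8-N5, triple in the nitrile sulfide, is a double bond in the product.

What does the product look like? It holds two five-membered rings that share one bond. The shared bond is C9-C1, and the new ring runs through C8, N5, S7, C1 and C9. N5 and S7 carry no formal charge there, and C1 and C9 are drawn as stereocentres.

Electronic energies in the gas phase are used throughout; by reaction energy is meant the difference between the separate, relaxed molecules of the two sides; one set of geometries, optimised at B3LYP-D3(BJ)/def2-SVP, serves both levels.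

This step's reaction energy reads -40.9 kcal/mol at B3LYP-D3(BJ)/def2-SVP and -50.0 kcal/mol at ωB97M-V/def2-TZVP, a shift of -9.1 kcal/mol.

Among the 792 steps counted for this class, the shift has its median at -7.6 kcal/mol; -9.4 kcal/mol to -6.3 kcal/mol holds eight of ten; among those counted, this step lies inside that span.

Given a further step of the class, the class's rule gives its reaction energy at ωB97M-V/def2-TZVP as the one at B3LYP-D3(BJ)/def2-SVP less 7.6 kcal/mol, with a margin of 1.8 kcal/mol (how far the span above reaches from its median); the margin tells how well the one level can stand in for the other in this class, not how accurate either is.

Applied to this step, the rule turns -40.9 kcal/mol into -48.5 kcal/mol (less 7.6 kcal/mol); the calculation at ωB97M-V/def2-TZVP has -50.0 kcal/mol; 1.5 kcal/mol apart, inside the margin.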